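`C/[CH:6]=[CH:4]/[CH2:1][CH2:8]/[CH:5]=[CH:9]/c1ccoc1`

The bond C6-C9 has to be made and the bond C1-C8 has to be broken in `C/[CH:6]=[CH:4]/[CH2:1][CH2:8]/[CH:5]=[CH:9]/c1ccoc1>>C[C@@H:6]([CH:4]=[CH2:1])[C@H:9](c1ccoc1)[CH:5]=[CH2:8]`.

As drawn, from left to right, this step is a Cope rearrangement.

What is the reactant? It is an open-chain diene. One double bond joins C6 and C4, the other joins C5 and C9, and both are drawn trans. The methylene carbons C1 and C8 link the two double bonds through the single bond C1-C8.

What sits at the reacting atoms? C6 carries a methyl group and one hydrogen. C9 carries one hydrogen and a furan ring, bonded through a ring carbon that is not adjacent to the ring oxygen. C4 and C5 carry one hydrogen each, and C1 and C8 carry two each.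

Which other bonds change? C4-C1 and C8-C5 each rise to a double bond, while C6-C4 and C5-C9 each drop to a single bond.

What is new in the product? C6 now bears the methyl group, a hydrogen and a vinyl group made of C4 and C1. C9 bears the furan ring, a hydrogen and a vinyl group made of C5 and C8. Each of the two is a stereocentre.

What shape do the reacting atoms take at the saddle point? They form a ring of six atoms, a boat.

In this class one molecule passes through the saddle point; level, geometries and harmonic frequencies: B3LYP-D3(BJ)/def2-SVP, gas phase; both barriers count from the reactant at its lowest located minimum.

Zero-point energy is what a molecule's vibrations keep at absolute zero; a barrier takes in its change from starting point to saddle point.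

-1.8 kcal/mol: that is the correction of this step, whose barrier is 40.2 kcal/mol in electronic energy and 38.4 kcal/mol with zero-point energy.

-1.1 kcal/mol is the median correction over 506 of the class's steps, and -1.5 kcal/mol to -0.5 kcal/mol holds four in five of them; the step told here lies under that range.

To estimate a further step of this class, take 1.1 kcal/mol off its electronic barrier and expect to be within 0.6 kcal/mol, as for at least four in five counted steps.

On this step the rule predicts 39.1 kcal/mol, the calculation finds 38.4 kcal/mol, 0.7 kcal/mol away, outside the margin. On the same geometries the more reliable ωB97M-V/def2-TZVP gives this step an electronic barrier of 48.2 kcal/mol.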